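Which bonds have to be made and broken in `c1ccc([N-:7][N+:5]#[CH:2])cc1.C[CH:9]=[O:6]>>C[C@@H:9]1[N:7](c2ccccc2)[N:5]=[CH:2][O:6]1`, with C2-O6 and N7-C9 to be made, and C2-N5 and O6-C9 to give up a bond order?

The step drawn here, read from left to right, is a 1,3-dipolar cycloaddition of a nitrile imine to a carbonyl group.

What is the molecule on the left? `[CH:2]#[N+:5][N-:7]c1ccccc1` is a chain of three atoms: C2, N5 and N7. C2 carries one hydrogen and a triple bond to N5. N5 bears the formal positive charge. N7 bears the formal negative charge and a phenyl ring, and a single bond links it to N5.

What is its partner? `C[CH:9]=[O:6]` is acetaldehyde, an uncharged molecule. Its carbonyl carbon C9 carries a methyl group, one hydrogen and a double bond to O6, and O6 has no other neighbour.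

Which atoms meet? C2-O6 forms between the hydrogen-bearing end of the chain and the carbonyl oxygen. N7-C9 forms between the phenyl-bearing nitrogen and the carbonyl carbon. Two bonds form, and each joins one molecule to the other. C2-N5 drops to a double bond, and O6-C9 drops to a single bond. N5-N7 is drawn as a single bond on both sides of the arrow. At the saddle point the reacting atoms form a ring of five atoms.

What is new in the product? `C[C@H:9]1[O:6][CH:2]=[N:5][N:7]1c1ccccc1` holds a five-membered ring, closed by the two new bonds, and the formal charges are gone. C2 now bears its hydrogen, O6 and a double bond to N5. C9 now bears the methyl group, a hydrogen, O6 and N7, and is drawn as a stereocentre.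

Gas phase, electronic energies, barriers from the separated molecules; the geometries come from B3LYP-D3(BJ)/def2-SVP. Between B3LYP-D3(BJ)/def2-SVP and ωB97M-V/def2-TZVP this step's barrier moves by +2.2 kcal/mol: from 3.7 kcal/mol to 5.9 kcal/mol. Among the 44 steps of its class computed alike the median move is +2.4 kcal/mol; between +1.6 kcal/mol and +4.6 kcal/mol lie eight of ten: this step lies inside that span. Add the class's median to a barrier at B3LYP-D3(BJ)/def2-SVP: in eight of ten or more of these steps the sum lay within 2.2 kcal/mol of the barrier at ωB97M-V/def2-TZVP; on a next step of the class allow for as much. For this step too the sum came within the allowance: 6.1 kcal/mol, 0.2 kcal/mol from its barrier at ωB97M-V/def2-TZVP; taken as it is, the barrier at B3LYP-D3(BJ)/def2-SVP misses that at ωB97M-V/def2-TZVP by 2.2 kcal/mol; this step is itself among the 44 steps counted.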